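The forecaster thought first about what the two structures on the left would have to give up to become the two on the right: `[O:6]=[CH2:3].CC(C)(C)/[C:9](=[N:8]/[H])[NH:5]C>>C[NH:5][O:6][CH3:3].CC(C)(C)[C:9]#[N:8]`.

What does the drawing itself say? Partner A is `[H]/[N:8]=[C:9](\[NH:5]C)C(C)(C)C`, which bears H8, N5, N8 and C9, and partner B is `[CH2:3]=[O:6]`, which bears C3 and O6. Two bonds form, C3-H8 and N5-O6. Two bonds break, N8-H8 and C9-N5. H8 leaves N8 for C3, and N5, still carrying its methyl group, leaves C9 for O6. C3-O6 drops to a single bond. C9 keeps its tert-butyl group and ends up joined to N8 in the cyano group.

How hard should such an exchange be? The forecaster reasoned that H8 would travel with hydride character because C3 was the electrophilic end of the carbonyl. It reasoned that the nucleophilic N5 would be asked to attack the electron-rich O6. The forecaster judged that both partial processes would fight their natural polarity. The forecaster thought the new nitrogen-oxygen bond would be weak. In the forecaster's view the only strong driving element would be the collapse into the cyano group on C9. The forecaster concluded that the barrier would lie above what a polar addition or a normal hydrogen shift would cost.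

Where on the path should the saddle point sit? The forecaster expected the products to lie uphill in energy because a fragile nitrogen-oxygen single bond would replace a carbon-nitrogen bond. It concluded that the transition state should be late. The forecaster guessed that the new C3-H8 bond should already be fairly short there. It expected N8-H8 to be substantially stretched.

The calculation can now speak, beginning with the two ends of the path. Energies are given in electronic energy at ωB97M-V/def2-TZVP//B3LYP-D3(BJ)/def2-SVP in the gas phase, unless something else is named, and a barrier is counted from the complex of the two partners. The step comes with a reaction energy in electronic energy between the minima at the two ends of the path at ωB97M-V/def2-TZVP//B3LYP-D3(BJ)/def2-SVP in the gas phase that comes to 33.1 kcal/mol.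

Which pair of frontier orbitals stands closer in energy? The gap from the HOMO of partner B to the LUMO of partner A at B3LYP-D3(BJ)/def2-SVP, 8.3 eV, is larger than the gap from the HOMO of partner A to the LUMO of partner B at B3LYP-D3(BJ)/def2-SVP, 4.9 eV.

What does it cost to bring each partner into shape? The electronic distortion energy of partner A at B3LYP-D3(BJ)/def2-SVP in the gas phase, 90.6 kcal/mol, is larger than that of partner B, 36.2 kcal/mol. Set against these stands an electronic interaction energy of -43.2 kcal/mol between the two distorted partners at the transition state at B3LYP-D3(BJ)/def2-SVP in the gas phase. The 90.6 kcal/mol of electronic energy to distort partner A, the 36.2 kcal/mol of electronic energy to distort partner B and the electronic interaction energy of -43.2 kcal/mol between them add up to the barrier of 83.6 kcal/mol in electronic energy above the separated molecules at B3LYP-D3(BJ)/def2-SVP in the gas phase.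

How high is the barrier, then? For the step as a whole, the calculation gives a barrier in electronic energy above the complex of the two partners at ωB97M-V/def2-TZVP//B3LYP-D3(BJ)/def2-SVP in the gas phase that comes to 97.3 kcal/mol. The blind forecast of 58.0 kcal/mol for the barrier in electronic energy above the complex of the two partners at ωB97M-V/def2-TZVP//B3LYP-D3(BJ)/def2-SVP in the gas phase lies 39.3 kcal/mol under the calculated value.

What does the saddle point look like? The reacting atoms form a ring of six atoms there. Take the new bond to hydrogen. The optimised structures give a C3-H8 distance of 1.11 Å at the product end of the path and a C3-H8 distance of 1.16 Å at the transition state. The forecast of 1.40 Å for C3-H8 is 0.24 Å longer than the calculated value.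

The bond that H8 leaves comes next. Here the optimised structures give an N8-H8 distance of 1.02 Å at the reactant end of the path and an N8-H8 distance of 1.65 Å at the transition state. The forecast of 1.35 Å for N8-H8 is 0.30 Å shorter than the calculated value.

What of the two bonds at N5? The new bond N5-O6 has an N5-O6 distance of 1.73 Å and then an N5-O6 distance of 1.43 Å at the product end of the path. The breaking bond C9-N5 has a C9-N5 distance of 1.37 Å at the reactant end of the path and then a C9-N5 distance of 1.49 Å at the transition state.

How do the charges on N5 and C3 stand at the two points? Charges are IAO charges and bond orders are Wiberg bond orders in the IAO basis, at B3LYP-D3(BJ)/def2-SVP. The path sets N5 with a charge of -0.31 e at the reactant end of the path beside N5 with a charge of -0.03 e at the transition state. It likewise sets C3 with a charge of 0.16 e at the reactant end of the path beside C3 with a charge of -0.19 e at the transition state.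

And the bond orders? The two new bonds come out as C3-H8 with a bond order of 0.74 and N5-O6 with a bond order of 0.63. The two breaking bonds come out as N8-H8 with a bond order of 0.18 and C9-N5 with a bond order of 0.91. The bonds between C9 and N8 and between C3 and O6 stand as C9-N8 with a bond order of 1.99 and C3-O6 with a bond order of 1.11.

How far has each bond come? C3-H8 has made 77% of its change in bond order, and N5-O6 has made 65% of its change in bond order. N8-H8 has made 80% of its change in bond order, and C9-N5 has made 25% of its change in bond order. Along the path C9-N5 lags behind N5-O6. The path runs in one stage. On average the four forming and breaking bonds stand at 62% of their change in bond order at the transition state. As for the place of the saddle point on the path, the blind forecast that the transition state would be late holds: the saddle point is late.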